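For the step `C[N:3](N)[CH2:2]C.N[CH:1]=[O:7]>>C[N:3](N)[CH:1](N)[O:7][CH2:2]C`, how high is the barrier, how long are the changing bonds at the transition state, and where on the path does that transition state lie?

The forecaster could see the two structures, the bonds that change, the level and the medium; it could see no number of the calculation. Partner A is `N[CH:1]=[O:7]`, which bears C1 and O7, and partner B is `C[CH2:2][N:3](C)N`, which bears C2 and N3. As drawn, N3 carries a methyl group, an amino group and the ethyl group through its methylene carbon C2, while C1 carries an amino group and a double bond to O7. In the product, C1 bears its amino group, N3 and O7, and O7 bears the ethyl group. So N3-C1 forms, C2-O7 forms, C2-N3 breaks and C1-O7 drops to a single bond. The reacting atoms N3, C1, O7 and C2 make a ring of four atoms at the transition state.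

The forecaster reasoned that C2 would have to be held between nitrogen and oxygen on one side of this closed loop. It argued that the angles at C2 and C1 would be far from ideal and that the orbitals would overlap poorly. The forecaster thought the amide nitrogen would make C1 a reluctant electrophile. It judged that the ethyl carbon would have no activating group to support a partly bonded state. The forecaster concluded that nothing in the structures should relieve this cost and that the barrier should carry all of it.

The forecaster expected C2-N3 to be considerably stretched. It reasoned that an alkyl group in such a transfer should be well detached once the new bonds are forming. It reasoned that addition to the carbonyl would be the easier motion, so N3-C1 should be well formed. The forecaster concluded that the transition state should be central, with the breaking bond and the forming bond each about midway.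

In what comes next, by bond order is meant the Wiberg bond order in the IAO basis, by charge the IAO charge, at B3LYP-D3(BJ)/def2-SVP. The breaking bond starts with C2-N3 measuring 1.46 Å at the reactant end of the path, and the optimised saddle point has C2-N3 measuring 2.16 Å at the transition state. The forecast of 2.08 Å for C2-N3 was 0.08 Å too short, which counts as a hit.

Now the new bond at C1. The product carries N3-C1 measuring 1.46 Å at the product end of the path, and the saddle point carries N3-C1 measuring 1.54 Å at the transition state. The forecast of 1.75 Å for N3-C1 was 0.21 Å too long. The other new bond shows C2-O7 measuring 2.11 Å, on the way to C2-O7 measuring 1.43 Å at the product end of the path.

How far has each bond come? N3-C1 has made 85% of its change in bond order at the transition state, with a bond order of 0.82 for N3-C1. C2-N3 has made 61% of its change in bond order, with a bond order of 0.39 for C2-N3. C2-O7 has made 40% of its change in bond order, with a bond order of 0.37 for C2-O7. On average the three forming and breaking bonds stand at 62% of their change in bond order. For its place on the path, the blind forecast that the transition state would be central does not hold: the transition state is late.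

The carbonyl oxygen offers O7 with a charge of -0.48 e at the reactant end of the path and then O7 with a charge of -0.61 e at the transition state. The attacking nitrogen offers N3 with a charge of -0.16 e at the reactant end of the path and then N3 with a charge of -0.05 e at the transition state.

Energies remain. Unless something else is named, an energy here is an electronic energy at ωB97M-V/def2-TZVP on geometries from B3LYP-D3(BJ)/def2-SVP in the gas phase, and a barrier is counted from the complex of the two partners. To reach the saddle point each partner is distorted, and the electronic distortion energy of partner A at B3LYP-D3(BJ)/def2-SVP in the gas phase, 38.9 kcal/mol, is smaller than that of partner B, 70.8 kcal/mol. Set against that stands an electronic interaction energy of -46.3 kcal/mol between the two distorted partners at the transition state at B3LYP-D3(BJ)/def2-SVP in the gas phase. The frontier orbitals offer two pairings, and the gap from the HOMO of partner A to the LUMO of partner B at B3LYP-D3(BJ)/def2-SVP, 8.3 eV, is larger than the gap from the HOMO of partner B to the LUMO of partner A at B3LYP-D3(BJ)/def2-SVP, 6.6 eV. The step as a whole has a reaction energy of 13.3 kcal/mol in electronic energy between the minima at the two ends of the path at ωB97M-V/def2-TZVP//B3LYP-D3(BJ)/def2-SVP in the gas phase.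

The barrier itself is the last question. With the saddle point and the minima on both sides kept as optimised at B3LYP-D3(BJ)/def2-SVP, the barrier in electronic energy above the complex of the two partners in the gas phase comes to 70.8 kcal/mol at B3LYP-D3(BJ)/def2-SVP, 74.5 kcal/mol at M06-2X/def2-TZVP and 72.9 kcal/mol at ωB97M-V/def2-TZVP. The blind forecast of 52.0 kcal/mol for the barrier in electronic energy above the complex of the two partners at ωB97M-V/def2-TZVP//B3LYP-D3(BJ)/def2-SVP in the gas phase was 20.9 kcal/mol too low.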